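Start with the bonds, and take them from the drawings alone. The drawing `O=CN1C[CH:1]([OH:12])[CH2:4]1>>O=CN(C[CH:1]=[O:12])[CH3:4]` is the first reaction. In it C4-H12 forms, O12-H12 breaks and C1-C4 breaks, while O12-C1 rises to a double bond. The second reaction is `Oc1[nH][cH:6][c:8]([NH2:2])[cH:11]1>>O[C+]1N[C@H:6]([NH2:2])[C-:8]=[CH:11]1`. In it N2-C6 forms and N2-C8 breaks, while C8-C6 drops to a single bond and C8-C11 rises to a double bond.

A sceptic reads each molecule atom by atom and checks that the account balances. The reactant of the first reaction, `O=CN1C[CH:1]([OH:12])[CH2:4]1`, is a four-membered ring of three carbons and one nitrogen. The ring nitrogen bears a formyl group. C1, the ring carbon across from that nitrogen, bears a hydrogen and the hydroxyl group made up of O12 and H12. C4 is a ring methylene, joined to C1 on one side and to the nitrogen on the other. C1-C4 is one of the ring's own bonds, and with its loss the ring is open. H12 leaves O12 and ends on C4, a move from oxygen to carbon. Check the valences: C4 gives up C1 and takes H12, and C1 gives up C4 and takes a double bond to O12, and each carbon still has its four bonds. The formyl group stays untouched. The product, `O=CN(C[CH:1]=[O:12])[CH3:4]`, is an open chain. Its nitrogen still bears the formyl group, C4 has become a methyl group on that nitrogen, and C1 with O12 has become an aldehyde group, one methylene away from the nitrogen. What stands at the end that was absent at the start? An aldehyde group and a methyl group, with the ring and the hydroxyl group gone. At its saddle point the reacting atoms form a ring of four atoms: C1, C4, H12 and O12.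

The reactant of the second reaction, `Oc1[nH][cH:6][c:8]([NH2:2])[cH:11]1`, is a pyrrole ring: four carbons and a nitrogen that bears a hydrogen. A hydroxyl group sits on the ring carbon next to that nitrogen, and the other neighbour of that carbon is C11. C6 lies on the far side of the ring nitrogen and bears a hydrogen. C8 lies between C6 and C11 and bears the amino group of N2, and C11 bears a hydrogen. In the product, `O[C+]1N[C@H:6]([NH2:2])[C-:8]=[CH:11]1`, N2 has moved one atom along the ring, from C8 to C6. C6 now carries a hydrogen and the amino group, and it is drawn as a stereocentre. C8 has no substituent left and is drawn with a formal negative charge, and the carbon with the hydroxyl group is drawn with a formal positive charge. Do the charges balance? They cancel, and the product is neutral, like the reactant. The ring stays closed, with all five of its atoms. At its saddle point three of the four named atoms form a ring, and a bond that changes lies outside it.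

Side by side, the drawings share some features. Each holds seven heavy atoms, four of them carbons, and each starts from a ring with a nitrogen in it and a hydroxyl group on a ring carbon. They part in much else. The first reaction has two oxygens and one nitrogen, the second reaction one oxygen and two nitrogens. The ring of the first reaction opens, and the ring of the second reaction stays closed. A bond between two carbons is cut in the first reaction, a bond between carbon and nitrogen in the second. The product of the first reaction carries no formal charges, and the product of the second reaction carries two. A hydrogen changes its partner in the first reaction, an amino group in the second.

Set the lists of changing bonds side by side: one or more of the bonds that form or break in the first reaction end at a hydrogen atom, in the second reaction none does; both start from one molecule and end as one; the two are paired because their electronic barriers lie within 5.0 kcal/mol, their heavy atoms within three, they share no molecule and are not of one class.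

The hydroxyl group of the first reaction gives up its hydrogen, and the hydroxyl group of the second reaction keeps its own.

The level is ωB97M-V/def2-TZVP on geometries from B3LYP-D3(BJ)/def2-SVP in the gas phase throughout; each barrier is counted from the minimum at the reactant end of the path. Zero-point and thermal terms come from a frequency calculation at B3LYP-D3(BJ)/def2-SVP, at 298.15 K. For the first reaction, in kcal/mol: 79.4 in electronic energy, 74.9 with zero-point energy, 74.8 as an enthalpy, 75.3 as a free energy (harmonic, 1 atm), 75.1 as a free energy (low modes after Grimme, 1 M). The barrier of the second reaction, kind by kind, in kcal/mol: 80.3 (electronic energy), 78.9 (with zero-point energy), 78.3 (enthalpy), 79.5 (free energy, harmonic, 1 atm), 79.5 (free energy, low modes after Grimme, 1 M). From 1 atm to 1 M neither free-energy barrier moves: in each reaction one species becomes one saddle point. The low modes' treatment after Grimme moves the first reaction's barrier by about -0.1 and the second's by about 0.0 kcal/mol in the last step, apart from the standard state.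

In electronic energy the two barriers lie within 1.0 kcal/mol of each other; in free energy (low modes after Grimme, 1 M) the second reaction's is the higher by 4.4 kcal/mol. Zero-point energy gives -3.1, the step to enthalpy +0.5, the step to free energy -0.7 and the last step -0.2 kcal/mol to the first reaction's barrier less the second's: in sum -3.5 kcal/mol, from -0.9 kcal/mol in electronic energy to -4.4 kcal/mol in free energy (low modes after Grimme, 1 M); a plus raises the first reaction's barrier against the second's. No other step moves the gap as far as zero-point energy does; among pairs of this kind (a hydrogen at the changing bonds in one reaction alone; both from one molecule to one) chosen as this one is, computed alike, in which one step leads at all, it is that step in 74 of every 100. With zero-point energy the first reaction's barrier changes by -4.5 and the second reaction's by -1.4 kcal/mol: the lower step is the first reaction's.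

O12-H12 sits in the hydroxyl group on C1, the ring carbon across from the nitrogen. As drawn, the first reaction starts with seven bonds to hydrogen, the second with six. Above 2,500 cm-1 the first reaction has seven modes in the reactant and six at the saddle point, the second six and six; in both the first count equals the number of bonds to hydrogen atoms; in the first reaction one bond to hydrogen breaks, O12-H12, and one such mode is missing at the saddle point; in the second reaction none breaks and none is missing. Of the two zero-point steps the modes above 2,500 cm-1 give -5.6 in the first reaction and -0.5 kcal/mol in the second, the lower in the first reaction; all other modes together give +1.1 in the first and -0.9 kcal/mol in the second. In this pair, as in 79 of 100 of its kind, the lower zero-point step is that of the reaction with a hydrogen among the atoms whose bonds form or break; here every pair of the kind is counted, whichever step leads, and only the two zero-point steps are compared. Stretches of bonds to hydrogen make up the modes above 2,500 cm-1; the first reaction's saddle point has one such stretch fewer than the reactant, that of the bond to hydrogen that breaks, and that stretch's zero-point energy comes off the barrier; of the gap of 5.1 kcal/mol that the modes above 2,500 cm-1 put between the two zero-point steps, all other modes together close 2.0 kcal/mol again.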